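`Cl[C:8]1=[CH:9][CH:3]=[CH:4]C1.O=C[C:6](F)=[CH2:1]`

Both reactions take the same partner, `[CH2:1]=[C:6](F)C=O`, and join it to a diene built on a five-membered ring. In that partner C6 carries fluorine and a formyl group, and C1 is a methylene end. In both reactions the same two bonds form, C8-C6 and C4-C1. C9-C3 rises to a double bond, while C8-C9, C3-C4 and C6-C1 drop to single bonds.

The one change lies on the diene: `Cl[C:8]1=[CH:9][CH:3]=[CH:4]C1` carries a chloro group on C8, and `C[C:8]1=[CH:9][CH:3]=[CH:4]C1` carries a methyl group there. The varied group thus stands directly on a reacting atom, C8, which gains the new bond C8-C6. C4, which takes up the other new bond, lies at the other end of the diene.

What does this exchange do to the barrier? Does it touch the new bond at C8, the one at C4, both or neither? And where does each reaction end?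

What follows is electronic energy at ωB97M-V/def2-TZVP on geometries from B3LYP-D3(BJ)/def2-SVP in the gas phase wherever nothing else is named, with each barrier counted from the separated molecules. In the calculation, going from the methyl member to the chloro member raises the barrier in electronic energy above the separated molecules at ωB97M-V/def2-TZVP//B3LYP-D3(BJ)/def2-SVP in the gas phase by 1.7 kcal/mol, from 11.5 kcal/mol to 13.2 kcal/mol.

The transition states come next. The optimised structure of each has its reacting atoms in a ring of six atoms and is endo, with the formyl group s-cis to the reacting C6-C1 double bond. The bond orders are of Wiberg's kind, in the IAO basis, at B3LYP-D3(BJ)/def2-SVP.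

The group sits on C8, and the question for the chloro member is how C8-C6 stands against C4-C1. Here C4-C1 at the transition state of the chloro member, 2.00 Å, is shorter than C8-C6, 2.62 Å, and at the transition state of the chloro member, C4-C1 is further along than C8-C6. The same question goes to the methyl member: C4-C1 at the transition state of the methyl member, 2.00 Å, is shorter than C8-C6, 2.65 Å, and at the transition state of the methyl member, C4-C1 is further along than C8-C6.

The two members are about the same in the C8-C6 distance, the C4-C1 distance, the share of its change in bond order that C8-C6 has made and the share of its change in bond order that C4-C1 has made, all at the transition state. As for the place of the saddle point on the path, the transition state is early in both members.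

Where does the step end? For the products, the reaction energy in electronic energy between the separate, relaxed molecules of the two sides at ωB97M-V/def2-TZVP//B3LYP-D3(BJ)/def2-SVP in the gas phase for the methyl member, -31.9 kcal/mol, and that for the chloro member, -31.8 kcal/mol, are about the same.

The two barriers can also be read on the optimised geometries themselves: the barrier in electronic energy above the separated molecules at B3LYP-D3(BJ)/def2-SVP in the gas phase for the chloro member, 5.7 kcal/mol, is higher than that for the methyl member, 3.8 kcal/mol.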